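The bonds to be made and broken can be read from the labelled reaction `C1CC1[N+:4](=[CH2:8])[O-:7].C[N:2]=[CH2:3]>>C[N:2]1[O:7][N:4](C2CC2)[CH2:8][CH2:3]1`. The step drawn here, read from left to right, is a 1,3-dipolar cycloaddition of a nitrone to an imine. This way round is one of two ways in which these two partners could add; calculation alone does not settle which way such partners take in an experiment. C8-C3 forms between the two methylene carbons, and O7-N2 forms between the nitrone oxygen and the imine nitrogen. C8-N4 drops to a single bond, and C3-N2 drops to a single bond. The nitrone carries a cyclopropyl group on N4, its middle atom, which bears the formal positive charge, while O7 bears the formal negative charge. C8 is a methylene end with two hydrogens and no other substituent. The imine carries a methyl group on N2, and C3 is its methylene end. The product is a saturated five-membered ring in the order N2, O7, N4, C8, C3, and it carries no formal charges. Every barrier here is an electronic energy at B3LYP-D3(BJ)/def2-SVP; as its zero a barrier has the separated molecules; a solvent model enters by single points alone, on the geometries optimised in the gas phase. From the gas phase to a conductor-like polarizable continuum model of toluene this step's barrier goes from 21.3 kcal/mol to 21.0 kcal/mol: a change of -0.3 kcal/mol. In the class as counted, 63 steps, the barrier shifts by a median of +1.9 kcal/mol, in eight of ten steps by +1.2 kcal/mol to +2.5 kcal/mol; this step does not belong to those counted and lies below that span; this step carries the note above, and most steps with such a note were left out of such counts. For a further step that belongs to this class, the estimate of the barrier in the conductor-like model of toluene is the value in the gas phase plus 1.9 kcal/mol; the margin that goes with the estimate is 0.7 kcal/mol (so far does the span reach from its median); the margin is as wide as the shift scatters in the class and says nothing of a model's accuracy. Worked through for this step, 21.3 kcal/mol plus 1.9 kcal/mol equals 23.2 kcal/mol, and the calculation in the conductor-like model of toluene has 21.0 kcal/mol; the gap, 2.2 kcal/mol, lies outside the margin; without the 1.9 kcal/mol of the rule the gap is 0.3 kcal/mol, the smaller of the two: here the 1.9 kcal/mol takes the estimate further off. This step's numbers are for its endo transition state, which lies above the exo one.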